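As drawn, `[CH2:9]=[NH+:1][CH2-:3]` is a chain of three heavy atoms: a central nitrogen N1 that bears one hydrogen and a formal positive charge, a methylene end C9 drawn with a double bond to N1, and a methylene end C3 that carries the formal negative charge. Its partner `N[C:5](=O)[CH3:2]` has a carbonyl carbon C5 bearing an oxygen, an amino group and the methyl carbon C2. In the product `N[C:5](=O)[CH2:3][NH:1][CH2:9][CH3:2]` the chain C3, N1, C9 stands between C5 and C2. Reading the two sides against each other gives the bonds involved. C3-C5 forms and C9-C2 forms, while C2-C5 breaks. The bond C9-N1 drops to a single bond. The carbonyl oxygen and the amino group stay on C5 throughout, and the methyl carbon C2 ends as the terminus of an ethyl group on N1.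

At the saddle point the reacting atoms C3, N1, C9, C2 and C5 form a ring of five atoms. The saddle point and the minima on both sides were optimised at B3LYP-D3(BJ)/def2-SVP in the gas phase; every other level treated here is a single point on those structures. What is open is how high the barrier to cutting a carbon-carbon single bond in this way is, and how far the answer depends on the level named with it. What does the dispersion term contribute? What does a change of level do to the number?

On the convention, barriers are counted from the separated molecules; unless something else is named they are given in electronic energy, in the gas phase, at B3LYP-D3(BJ)/def2-SVP. On the dispersion term, at B3LYP-D3(BJ)/def2-SVP, in electronic energy, the D3(BJ) dispersion term lowers the barrier, counted from the separated molecules, by 6.6 kcal/mol. Next in the order of levels, going from B3LYP-D3(BJ)/def2-SVP to M06-2X/def2-TZVP//B3LYP-D3(BJ)/def2-SVP, in electronic energy in the gas phase, raises the barrier, counted from the separated molecules, by 1.1 kcal/mol. For the remaining level, going from B3LYP-D3(BJ)/def2-SVP to ωB97M-V/def2-TZVP//B3LYP-D3(BJ)/def2-SVP, in electronic energy in the gas phase, moves the barrier, counted from the separated molecules, by 0.2 kcal/mol, which counts as about the same.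

These statements concern this one saddle point and these four levels only, and they rank none of them. The barriers themselves come next, and keeping the structures of the saddle point and of the minima on both sides as B3LYP-D3(BJ)/def2-SVP gave them, the barrier in electronic energy above the separated molecules in the gas phase is 40.2 kcal/mol at B3LYP-D3(BJ)/def2-SVP, 46.9 kcal/mol at B3LYP/def2-SVP, 41.3 kcal/mol at M06-2X/def2-TZVP and 40.5 kcal/mol at ωB97M-V/def2-TZVP.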